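`C[N+:6](C)([O-:9])[CH2:1][CH2:3]C1CC1>>C[N:6](C)[OH:9].C1CC1[CH:3]=[CH2:1]`

`CC(C)C[CH2:3][CH2:1][N+:6](C)(C)[O-:9]>>CC(C)C[CH:3]=[CH2:1].C[N:6](C)[OH:9]`

As drawn, from left to right, either reaction is a Cope elimination.

The single change between the two structures sits on C3: the cyclopropyl member carries a cyclopropyl group there, and the isobutyl member carries an isobutyl group. The cyclopropyl group is a ring of three carbons. The isobutyl group is an open chain, a methylene joined to a carbon with two methyl groups. The rest of the two reactants is drawn alike. Each is an amine oxide: N6 bears two methyl groups, a formal positive charge and O9, which has a formal negative charge, and its fourth bond goes to the methylene carbon C1. C1 is bonded to C3, and C3 holds H3. In both reactions the H3-O9 bond forms, the H3-C3 bond breaks and the C1-N6 bond breaks, while C3-C1 rises to a double bond. The changed group stands directly on a reacting atom: C3 loses its bond to H3, and the group stays attached to C3. Each reaction gives two products. One is shared, dimethylhydroxylamine, with N6 now neutral and the former H3 on O9. The other is a terminal alkene with C1 as its methylene end and the group on C3: vinylcyclopropane from the cyclopropyl member, and the alkene bearing the isobutyl group from the isobutyl member.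

At 1.0 kcal/mol or less a gap counts as too close to call; the zero of both barriers is the reactant at its lowest located minimum; no structure is optimised anew in the solvent model: the geometries are the gas-phase ones; the numbers compared are electronic energies at B3LYP-D3(BJ)/def2-SVP.

In the gas phase the barrier is 20.2 kcal/mol for the cyclopropyl member and 18.9 kcal/mol for the isobutyl member; the isobutyl member's is the lower by 1.3 kcal/mol.

In a conductor-like polarizable continuum model of acetonitrile the calculation gives 25.5 kcal/mol for the cyclopropyl member and 25.2 kcal/mol for the isobutyl member: 0.3 kcal/mol apart, and so too close to call.

From the gas phase to the conductor-like model of acetonitrile the cyclopropyl member's barrier moves by +5.3 kcal/mol and the isobutyl member's by +6.3 kcal/mol; taken as the isobutyl member's barrier less the cyclopropyl member's, the gap is -1.3 kcal/mol in the gas phase and -0.3 kcal/mol in the conductor-like model of acetonitrile, a move of 1.0 kcal/mol.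

Among 65 counted pairs that 82 reactions of the class form, a single barrier moves by a median of 4.2 kcal/mol, the gap of a pair by a median of 1.3 kcal/mol, signs left aside; eight of ten gaps stay within 2.5 kcal/mol; 57 of the pairs have a gap that is called in the gas phase: in the conductor-like model of acetonitrile the order is kept in 38 of these, turned round in none and too close to call in 19; this pair is one of those counted.

With a further pair of the class in view, what the gap is in the gas phase serves as the estimate in the conductor-like model of acetonitrile, and eight of ten stay within 2.5 kcal/mol of that; the barriers themselves move at least twice as far: 4.2 kcal/mol in the median against 1.3 kcal/mol; the 2.5 kcal/mol comes from the spread of the gaps' moves and says nothing of the error of the continuum model.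

Here the gap moves by 1.0 kcal/mol, which is within the allowance of 2.5 kcal/mol; and the order that is called in the gas phase cannot be called in the conductor-like model of acetonitrile.

How often such an estimate holds was counted on some computed cases of the class; for further cases it may hold less often.

B3LYP-D3(BJ)/def2-SVP puts the gas-phase barriers too low: on the same geometries ωB97M-V/def2-TZVP gives 29.3 kcal/mol for the cyclopropyl member and 28.8 kcal/mol for the isobutyl member.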